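The first thought on seeing these structures would go to the ester group on the triple bond and to the phenyl group on the nitrogen. The reaction as drawn is `c1ccc([N+:4](=[CH2:8])[O-:1])cc1.CCOC(=O)[C:6]#[CH:9]>>CCOC(=O)[C:6]1=[CH:9][CH2:8][N:4](c2ccccc2)[O:1]1`. As drawn, from left to right, this step is a 1,3-dipolar cycloaddition of a nitrone to an alkyne. Partner A is `[CH2:8]=[N+:4]([O-:1])c1ccccc1`, which bears O1, N4 and C8, and partner B is `[CH:9]#[C:6]C(=O)OCC`, which bears C6 and C9. In partner A, N4 carries the phenyl group, O1 and the methylene carbon C8; N4 bears the formal positive charge and O1 the formal negative charge. In partner B the triple bond joins C6, which carries the ester group, to C9, which carries a hydrogen. Two bonds form, C8-C9 and O1-C6, and they close a five-membered ring of O1, N4, C8, C9 and C6. C8-N4 drops to a single bond and C9-C6 drops to a double bond.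

The forecaster reasoned that the ester group on C6 should make the remote carbon C9 the electrophilic end of the triple bond. The phenyl group on N4 should share charge with the nitrone and raise its ability to donate. The forecaster concluded that C8-C9 should lead and stand distinctly shorter than O1-C6 at the transition state. The oxygen was thought to be the less decisive partner in this alignment. On the way to the transition state, partner A would have to bend and give up some delocalization, and partner B would have to leave linearity. The forecaster argued that the frontier-orbital match with the triple bond should be good. The forecaster inferred from these costs and this match a barrier above the complex of the two partners. Both forming bonds should still be long at the transition state, and the alkyne should be only partly bent. The forecaster concluded that the transition state would be neither early nor late but central.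

The optimised saddle point has C8-C9 measuring 2.08 Å at the transition state. The forecast of 2.20 Å for C8-C9 was 0.12 Å too long, which counts as a hit. At the oxygen end of the ring the same structure has O1-C6 measuring 2.32 Å. The forecast of 2.40 Å for O1-C6 was 0.08 Å too long, which counts as a hit. For comparison, the closed ring has C8-C9 measuring 1.50 Å at the product end of the path and O1-C6 measuring 1.37 Å.

How far have the bonds come? Here by bond order is meant the Wiberg bond order in the IAO basis, by charge the IAO charge, at B3LYP-D3(BJ)/def2-SVP. The saddle point shows a C8-C9 bond order of 0.40 at the transition state and an O1-C6 bond order of 0.21. C8-C9 has covered 39% of the way to its product bond order, and O1-C6 has covered 19% of the way to its product bond order. The two forming bonds have made 29% of their change in bond order on average. Among the bonds already present in the partners, the same structure has a C8-N4 bond order of 1.34, a C9-C6 bond order of 2.47 and an N4-O1 bond order of 1.28. The blind forecast that the transition state would be central does not hold: the transition state is early. Along the path C8-C9 changes before O1-C6.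

Charge passes between the partners on the way: partner A has given up 0.09 e of charge at the transition state, and partner B has taken up 0.09 e of charge at the transition state. Among the frontier orbitals the calculation places the HOMO of partner A at -6.2 eV at B3LYP-D3(BJ)/def2-SVP and the LUMO of partner B at -1.4 eV at B3LYP-D3(BJ)/def2-SVP. The gap from the HOMO of partner B to the LUMO of partner A at B3LYP-D3(BJ)/def2-SVP, 6.2 eV, is larger than the gap from the HOMO of partner A to the LUMO of partner B at B3LYP-D3(BJ)/def2-SVP, 4.8 eV.

Energies come next, and unless something else is named, barriers are counted from the complex of the two partners and given in electronic energy, in the gas phase, at ωB97X-D/def2-TZVP//B3LYP-D3(BJ)/def2-SVP. Reaching the saddle point takes 10.0 kcal/mol of electronic energy to distort partner A into its transition-state shape at B3LYP-D3(BJ)/def2-SVP in the gas phase. Partner B requires 8.1 kcal/mol of electronic energy to distort partner B into its transition-state shape at B3LYP-D3(BJ)/def2-SVP in the gas phase. Set against these costs stands an electronic interaction energy of -19.3 kcal/mol between the two distorted partners at the transition state at B3LYP-D3(BJ)/def2-SVP in the gas phase. For the step as a whole, the path ends with a reaction energy that comes to -49.7 kcal/mol in electronic energy between the minima at the two ends of the path at ωB97X-D/def2-TZVP//B3LYP-D3(BJ)/def2-SVP in the gas phase.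

Now the height of the saddle point. Level after level on the same structures (the saddle point and the minima on both sides, from B3LYP-D3(BJ)/def2-SVP), the barrier in electronic energy above the complex of the two partners in the gas phase reads 9.2 kcal/mol at B3LYP-D3(BJ)/def2-SVP, 11.0 kcal/mol at M06-2X/6-31G(d), 13.7 kcal/mol at M06-2X/def2-TZVP, 8.1 kcal/mol at PBE0-D3(BJ)/def2-TZVP and 13.1 kcal/mol at ωB97X-D/def2-TZVP. The blind forecast of 16.0 kcal/mol for the barrier in electronic energy above the complex of the two partners at ωB97X-D/def2-TZVP//B3LYP-D3(BJ)/def2-SVP in the gas phase was 2.9 kcal/mol too high.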